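Start with the groups on the reacting atoms, and keep the drawing in front of you: `COC(OC)[C@@:7]1(C)[CH2:5][C:9](=O)[O:3]1>>COC(OC)[C:7](C)=[O:3].O=[C:9]=[CH2:5]`. The step drawn here, read from left to right, is a [2+2] cycloreversion of a beta-lactone to a ketene and a carbonyl compound. What sits at C7? A methyl group and a dimethoxymethyl group, whose carbon bears two methoxy groups and one hydrogen. The ring bonds of C7 run to C5 and to O3, and the drawing fixes the configuration at this carbon. And next door? C5 is a methylene carbon, with two hydrogens beside its ring bonds to C7 and C9. C9 is the carbonyl carbon of the ester group, and it bears its carbonyl oxygen and the ring oxygen O3.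

Now walk round the reactant, `COC(OC)[C@@:7]1(C)[CH2:5][C:9](=O)[O:3]1`. You pass C7, C5, C9 and O3 and arrive back at C7, a ring of four atoms. Apart from the carbonyl oxygen on C9, the methyl and dimethoxymethyl groups on C7 are the only substituents on that ring besides hydrogen.

Which bonds change? Two bonds break, C5-C7 and O3-C9. C5-C9 rises to a double bond, and C7-O3 rises to a double bond. What do you have at the end? Two separate molecules. The carbonyl compound `COC(OC)[C:7](C)=[O:3]` has O3 as the carbonyl oxygen on C7, with the methyl and dimethoxymethyl groups beside it and no configuration left at that carbon. The ketene `[CH2:5]=[C:9]=O` has C9 with two double bonds, one to C5 and one to its own oxygen, and C5 carries its two hydrogens.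

The geometries come from B3LYP-D3(BJ)/def2-SVP; the barriers, electronic energies in the gas phase, count from the reactant at its lowest located minimum. 53.4 kcal/mol at B3LYP/def2-SVP, 53.0 kcal/mol at B3LYP-D3(BJ)/def2-SVP: this step's barrier moves by -0.4 kcal/mol between the two. Of its class 161 steps are computed alike: for them that move has a median of -0.6 kcal/mol, and eight of ten lie between -1.1 kcal/mol and 0.0 kcal/mol: this step lies inside that span. In eight of ten or more of these steps the class's median, added to the barrier at B3LYP/def2-SVP, gave the barrier at B3LYP-D3(BJ)/def2-SVP to within 0.6 kcal/mol: on a next step of the class computed alike allow for that much. For this step too the sum came within the allowance: 52.8 kcal/mol, 0.2 kcal/mol from its barrier at B3LYP-D3(BJ)/def2-SVP.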